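Let us start with what is drawn. The diene `[CH2:1]=[CH:7][C:4](=[CH2:8])C` carries a methyl group on C4, the inner carbon next to the terminus C8, while the other terminus C1 hangs on the unsubstituted C7. The partner `[CH2:9]=[C:2](Br)C=O` has a bromine atom and an aldehyde group on C2, and C9 is a plain methylene end. C1-C9 forms and C8-C2 forms, and the product `C[C:4]1=[CH:7][CH2:1][CH2:9][C@@:2](Br)(C=O)[CH2:8]1` is a six-membered ring with C2 as a quaternary carbon.

The forecaster reasoned that the aldehyde group pulls electron density out of the alkene and that the methyl group pushes density into the diene. It reasoned that bromine helps by induction but takes up room at the carbon that must bond to C8. The forecaster judged this orientation to be the less favourable of the two possible ones, so the saddle point should lie somewhat above that of the alternative. For the overall energy, one would expect a strong release from trading two pi bonds for two sigma bonds, and the forecaster thought that the new quaternary carbon would take a little of it back.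

Now we need a convention: barriers are counted from the separated molecules; unless something else is named they are given in electronic energy, in the gas phase, at ωB97M-V/def2-TZVP//B3LYP-D3(BJ)/def2-SVP. For the saddle point, endo and with six reacting atoms in a ring, we write down a barrier of 15.1 kcal/mol in electronic energy above the separated molecules at ωB97M-V/def2-TZVP//B3LYP-D3(BJ)/def2-SVP in the gas phase. On the height, the blind forecast of 19.0 kcal/mol for the barrier in electronic energy above the separated molecules at ωB97M-V/def2-TZVP//B3LYP-D3(BJ)/def2-SVP in the gas phase lies 3.9 kcal/mol over the calculated value. The two sides of the equation are joined by a reaction energy of -49.7 kcal/mol in electronic energy between the separate, relaxed molecules of the two sides at ωB97M-V/def2-TZVP//B3LYP-D3(BJ)/def2-SVP in the gas phase. The blind forecast of -38.0 kcal/mol for the reaction energy in electronic energy between the separate, relaxed molecules of the two sides at ωB97M-V/def2-TZVP//B3LYP-D3(BJ)/def2-SVP in the gas phase lies 11.7 kcal/mol over the calculated value.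

Next we walk through the kinds of energy. With the vibrational ground level included, going from electronic energy to electronic energy with zero-point energy at B3LYP-D3(BJ)/def2-SVP in the gas phase raises the barrier, counted from the separated molecules, by 1.6 kcal/mol. The enthalpy of activation is the difference in heat content between the saddle point and the starting point, thermal terms included. Here the calculation gives a barrier of 16.2 kcal/mol in enthalpy above the separated molecules at ωB97M-V/def2-TZVP//B3LYP-D3(BJ)/def2-SVP in the gas phase. One kind further on stands a barrier of 29.6 kcal/mol in free energy (harmonic, 1 atm) above the separated molecules at ωB97M-V/def2-TZVP//B3LYP-D3(BJ)/def2-SVP in the gas phase. Treating the soft vibrations differently, we get a barrier of 30.2 kcal/mol in free energy (low modes after Grimme, 1 atm) above the separated molecules at ωB97M-V/def2-TZVP//B3LYP-D3(BJ)/def2-SVP in the gas phase. Changing the standard state leaves us with a barrier of 28.3 kcal/mol in free energy (low modes after Grimme, 1 M) above the separated molecules at ωB97M-V/def2-TZVP//B3LYP-D3(BJ)/def2-SVP in the gas phase.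

Last, where do we start counting? The two molecules can first form a complex, and from there we find a barrier of 17.0 kcal/mol in electronic energy above the complex of the two partners at ωB97M-V/def2-TZVP//B3LYP-D3(BJ)/def2-SVP in the gas phase.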